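The structures come first: `[N:4]1(CC2(CCCC2)c2cc(c(Cl)cc2CC1)O)C.[CH3:6][Br:1]>>C1[N+:4]([CH3:6])(C)CC2(CCCC2)c2c(cc(c(c2)O)Cl)C1.[Br-:1]`.

The forecaster thought that the lone pair on N4 would attack C6 from the back as bromide left. It reasoned that two neutral partners would become an ammonium cation and a bromide anion. It argued that electrostatics within the pair would have to pay for that separation of charge. The forecaster judged that bromide would leave readily and that the tertiary amine would be a strong nucleophile. The forecaster expected the spiro carbon with its cyclopentane ring to raise the barrier slightly above that of a simple trimethylamine case. It reasoned that the flexible seven-membered ring would keep this penalty small. The forecaster assumed that the chlorine and hydroxyl groups on the benzene ring would lie too far off to matter much. It concluded that the nitrogen would react as an ordinary aliphatic amine.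

The forecaster turned next to the two changing bonds. It reasoned that costly charge separation would make the carbon-bromine bond stretch a long way before the charge was stabilized. It expected the forming nitrogen-carbon bond to be fairly short at the transition state. The forecaster concluded with one figure for the barrier and one length for each of these bonds.

As drawn, the step is a displacement of halide from an alkyl halide by a tertiary amine. On the drawn structures, N4-C6 forms and C6-Br1 breaks, and N4 bears a formal positive charge in the product.

Behind both energies and geometries stands OrbMol v2 (a neural network potential). The measure is gas-phase free energy (298 K and 1 atm, low modes after Grimme), from the complex of the two partners, if nothing else is said.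

How high is the step? The calculation arrives at a barrier that comes to 28.3 kcal/mol. The blind forecast of 22.0 kcal/mol for the barrier lies 6.3 kcal/mol under the calculated value. The barrier comes from a single starting conformer.

Now the geometry of the saddle point, which has N4-C6-Br1 at 180° at the transition state. GFN2-xTB yielded the Wiberg bond orders and the charges. The two reacting bonds there carry a bond order of 0.38 for N4-C6 at the transition state and a bond order of 0.56 for C6-Br1. In the same picture, the substrate has given up charge at the saddle point, and the bromomethane has taken up charge at the saddle point.

The lengths remain. The ammonium product has N4-C6 of length 1.50 Å at the path's product end, and the optimised saddle point has N4-C6 at 1.95 Å in the transition structure. The forecast of 2.05 Å for N4-C6 is 0.10 Å longer than the calculated value. On the bromine side, the reactant has C6-Br1 measuring 1.94 Å at the path's start, and the computed saddle point shows C6-Br1 at 2.46 Å at the transition state. The forecast of 2.50 Å for C6-Br1 is 0.04 Å longer than the calculated value. The potential was built to copy ωB97M-V in def2-TZVPD.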